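Start with what is on the page. One molecule, `Cl[C:3]#[N+:6][N-:5]c1ccccc1`, is a chain of three atoms: C3 at one end carries a chlorine, N5 at the other end carries a phenyl ring, and N6 stands between them. The drawing puts a positive formal charge on N6 and a negative one on N5. The other molecule, `CO/[CH:8]=[CH:2]/C`, is an alkene: C8 carries a methoxy group, C2 carries a methyl group, and each of these two carbons keeps one hydrogen.

The two ends of the chain can meet the two ends of the alkene in two ways, and each way closes a five-membered ring. In one of them C3 bonds to C8 and N5 bonds to C2: `Cl[C:3]#[N+:6][N-:5]c1ccccc1.CO/[CH:8]=[CH:2]/C>>CO[C@@H:8]1[C:3](Cl)=[N:6][N:5](c2ccccc2)[C@H:2]1C`. This is the methoxy-bearing carbon at carbon path, with C8 joined to the chlorine-bearing C3 in the product. In the other, C3 bonds to C2 and N5 bonds to C8: `Cl[C:3]#[N+:6][N-:5]c1ccccc1.CO/[CH:8]=[CH:2]/C>>CO[C@H:8]1[N:5](c2ccccc2)[N:6]=[C:3](Cl)[C@@H:2]1C`. This is the methoxy-bearing carbon at nitrogen path, with C8 joined to the phenyl-bearing N5. On either path C8-C2 drops to a single bond and C3-N6 drops from a triple to a double bond.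

From the structures alone, the forecaster reasoned that the oxygen on C8 would push electron density toward C2 and make C2 the nucleophilic end of the alkene. The forecaster thought that the chlorine would make C3 the electrophilic end of the chain; N5 with its phenyl and negative formal charge should be the nucleophilic end. The forecaster reasoned that pairing C3 with C2 and N5 with C8 would give the best match of the two partners. The forecaster judged that electronics would decide between the paths. The forecaster expected that the methoxy-bearing carbon at nitrogen path would have the lower barrier, and it guessed how wide the gap would be.

Energies come next, and unless something else is named, an energy here is an electronic energy at ωB97M-V/def2-TZVP on geometries from B3LYP-D3(BJ)/def2-SVP in the gas phase and a barrier is counted from the separated molecules. On the order of the two barriers, the blind forecast that the methoxy-bearing carbon at nitrogen path would have the lower barrier holds: the barrier in electronic energy above the separated molecules at ωB97M-V/def2-TZVP//B3LYP-D3(BJ)/def2-SVP in the gas phase on the methoxy-bearing carbon at carbon path, 5.5 kcal/mol, is higher than that on the methoxy-bearing carbon at nitrogen path, 4.0 kcal/mol. The blind forecast of 3.0 kcal/mol for the gap by which the methoxy-bearing carbon at nitrogen path would lie below the other, both barriers taken in electronic energy above the separated molecules at ωB97M-V/def2-TZVP//B3LYP-D3(BJ)/def2-SVP in the gas phase, came out 1.5 kcal/mol too large, which counts as a hit.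

What do the two transition states look like? The bond orders are of Wiberg's kind, in the IAO basis and the charges are IAO charges, at B3LYP-D3(BJ)/def2-SVP. The optimised structures begin with C3-C8 at 2.32 Å and N5-C2 at 2.50 Å at the transition state of the methoxy-bearing carbon at carbon path. At that point the alkene ends show C8 with a charge of 0.07 e and C2 with a charge of -0.18 e. The counterpart has C3-C2 at 2.35 Å and N5-C8 at 2.71 Å at the transition state of the methoxy-bearing carbon at nitrogen path. Here the alkene ends show C8 with a charge of 0.08 e and C2 with a charge of -0.20 e. The transition state is early in both paths. At the two termini of the chain, the two paths are about the same in the charge on C3 and the charge on N5, all at the transition state.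

Setting the paths side by side, the methoxy-bearing carbon at nitrogen path is favoured over the methoxy-bearing carbon at carbon path, of the paths computed, and the barrier in electronic energy above the separated molecules at ωB97M-V/def2-TZVP//B3LYP-D3(BJ)/def2-SVP in the gas phase of the methoxy-bearing carbon at nitrogen path lies 1.5 kcal/mol below that of the methoxy-bearing carbon at carbon path. Turning to the two ring products, the reaction energy in electronic energy between the separate, relaxed molecules of the two sides at ωB97M-V/def2-TZVP//B3LYP-D3(BJ)/def2-SVP in the gas phase on the methoxy-bearing carbon at carbon path, -73.3 kcal/mol, is higher than that on the methoxy-bearing carbon at nitrogen path, -78.8 kcal/mol. For comparison, the barrier in electronic energy above the separated molecules at B3LYP-D3(BJ)/def2-SVP in the gas phase on the methoxy-bearing carbon at carbon path, 1.0 kcal/mol, is higher than that on the methoxy-bearing carbon at nitrogen path, -0.7 kcal/mol.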